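Start with what the forecaster could see: the two structures, the bonds that change, the level and the medium. What it could not see was any number of the calculation. You get the same view now: `C[C:4]1=[N+:9]([O-:3])CCC1.C/[CH:6]=[CH:8]/[N+](=O)[O-]>>C[C@@:4]12CCC[N:9]1[O:3][C@@H:8]([N+](=O)[O-])[C@@H:6]2C`.

As drawn, from left to right, this step is a 1,3-dipolar cycloaddition of a nitrone to an alkene.

Partner A is `C[C:4]1=[N+:9]([O-:3])CCC1`, which bears O3, C4 and N9, and partner B is `C/[CH:6]=[CH:8]/[N+](=O)[O-]`, which bears C6 and C8.

Read partner A with me. C4 carries a methyl group and is double-bonded to N9, N9 carries the positive charge and O3 the negative one, and C4 and N9 both sit in a ring of five atoms. In partner B, C6 carries a methyl group, C8 carries the nitro group, and a double bond joins the two. Which bonds are new? C4-C6 forms and O3-C8 forms, so a second ring of five atoms closes through N9. C4-N9 drops to a single bond, and C6-C8 drops to a single bond.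

What should set the two new lengths? The forecaster reasoned that the nitro group would leave the alkene electron-poor, with C6 as its electrophilic site. It mistook C4 for the nucleophilic end of the dipole, which in a nitrone is the oxygen. It expected C4-C6 to be the tighter contact and O3-C8 to stay the longer one. The methyl groups on C4 and C6 should keep C4-C6 from closing tightly.

How high should the climb be? The forecaster judged that the nitro group would lower the barrier by polarising the alkene. It expected the two methyl groups meeting across the forming bond to push the barrier up. And where should the saddle point sit on the path? The forecaster pictured both new bonds still short of their final lengths. It expected the transition state in the middle of the path.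

Now open the calculation and take the geometry. The optimised saddle point has a C4-C6 distance of 2.06 Å at the transition state. The forecast of 2.25 Å for C4-C6 came out 0.19 Å too long. Turn to the carbon-oxygen contact, and you find an O3-C8 distance of 2.04 Å. The forecast of 2.45 Å for O3-C8 came out 0.41 Å too long. Hold those beside the product end of the path, where the calculation has a C4-C6 distance of 1.56 Å at the product end of the path and an O3-C8 distance of 1.36 Å.

How far have the bonds come? The charges are IAO charges and the bond orders are of Wiberg's kind, in the IAO basis, at B3LYP-D3(BJ)/def2-SVP. The new bonds stand at a bond order of 0.50 for C4-C6 at the transition state and a bond order of 0.38 for O3-C8. The old framework of the ring shows a bond order of 1.21 for C4-N9, a bond order of 1.36 for C6-C8 and a bond order of 1.25 for N9-O3. C4-C6 has made 51% of its change in bond order, and O3-C8 has made 35% of its change in bond order. The two forming bonds have made 43% of their change in bond order on average, and the blind forecast that the transition state would be central holds: the saddle point is central.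

And the charge at the saddle point? Partner A has given up 0.12 e of charge at the transition state, and partner B has taken up 0.12 e of charge at the transition state.

Now you can turn to energies. The level is ωB97M-V/def2-TZVP//B3LYP-D3(BJ)/def2-SVP in the gas phase, the energies are given in electronic energy and a barrier is counted from the separated molecules, unless something else is named. Which frontier pair sits closer? The gap from the HOMO of partner A to the LUMO of partner B at B3LYP-D3(BJ)/def2-SVP, 3.1 eV, is smaller than the gap from the HOMO of partner B to the LUMO of partner A at B3LYP-D3(BJ)/def2-SVP, 7.7 eV. Across the whole step, the calculation gives a -31.3 kcal/mol reaction energy in electronic energy between the separate, relaxed molecules of the two sides at ωB97M-V/def2-TZVP//B3LYP-D3(BJ)/def2-SVP in the gas phase.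

What does it cost to bring the partners into the saddle-point shape, and what comes back? The 22.6 kcal/mol of electronic energy to distort partner A, the 16.8 kcal/mol of electronic energy to distort partner B and the electronic interaction energy of -31.9 kcal/mol between them add up to the barrier of 7.5 kcal/mol in electronic energy above the separated molecules at B3LYP-D3(BJ)/def2-SVP in the gas phase.

So how high is the climb? On the geometries optimised at B3LYP-D3(BJ)/def2-SVP, the saddle point's and those of the minima on both sides, the barrier in electronic energy above the separated molecules in the gas phase comes to 7.5 kcal/mol at B3LYP-D3(BJ)/def2-SVP, 14.5 kcal/mol at B3LYP-D3(BJ)/def2-TZVP, 11.2 kcal/mol at M06-2X/6-311+G(d,p), 6.0 kcal/mol at PBE0-D3(BJ)/def2-SVP and 13.4 kcal/mol at ωB97M-V/def2-TZVP. The blind forecast of 15.0 kcal/mol for the barrier in electronic energy above the separated molecules at ωB97M-V/def2-TZVP//B3LYP-D3(BJ)/def2-SVP in the gas phase came out 1.6 kcal/mol too high, which counts as a hit.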